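`C[C:7]1=[CH:2][C@H:3](c2ccccc2)[N:4]=[N:1][CH2:6]1`

This case concerns a six-membered ring that runs C7, C2, C3, N4, N1, C6, with its two nitrogen atoms side by side and joined by a double bond. C3, attached to N4, bears a phenyl group and one hydrogen, and it is a stereocentre as drawn. C6, attached to N1, is a methylene group with no substituent. C7, next to C6, bears a methyl group and is joined by the ring's carbon-carbon double bond to C2, which bears only a hydrogen and stands next to C3. The two carbons attached to nitrogen are therefore unlike: one carries a phenyl group, the other two hydrogens.

The reaction as drawn is `C[C:7]1=[CH:2][C@H:3](c2ccccc2)[N:4]=[N:1][CH2:6]1>>C[C:7](/[CH:2]=[CH:3]\c1ccccc1)=[CH2:6].[N:4]#[N:1]`. As drawn, from left to right, this step is a retro-Diels-Alder loss of dinitrogen from a 3,6-dihydropyridazine to a diene.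

Reading the two sides against each other, two bonds break, C3-N4 and C6-N1. The ring is lost and the two nitrogen atoms leave as dinitrogen. What remains is a chain of four carbons, C3, C2, C7 and C6, with the phenyl group at one end and the methyl group on an inner carbon. Within that chain, C3-C2 rises to a double bond, C7-C6 rises to a double bond and C2-C7 drops to a single bond, while N1-N4 rises to a triple bond. The phenyl group stays on C3 and the methyl group stays on C7, and C3 is no longer a stereocentre in the diene.

Two matters stay open from the drawings alone. Where along the path does the transition state lie, and how high is it? And do the two carbon-nitrogen bonds change together or one after the other?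

Two conventions apply throughout. Unless something else is named, an energy here is an electronic energy at B3LYP-D3(BJ)/def2-SVP in the gas phase, and a barrier is counted from the minimum at the reactant end of the path. The bond orders are of Wiberg's kind, in the IAO basis.

The account starts at the reactant side of the path, with the two bonds that break in view. In the calculation, 3% into the stretch of the path in which the bonds change, the electronic energy at B3LYP-D3(BJ)/def2-SVP in the gas phase stands at 3.2 kcal/mol above the minimum at the reactant end of the path; C3-N4 is 1.63 Å long (bond order 0.83), C6-N1 is 1.53 Å long (0.92).

The next place to look is the saddle point. The transition state comes at 31% of the stretch of the path in which the bonds change. Judged by how far the bond changes have come, the transition state is early. The atoms there deserve the same look as before. 31% into the stretch of the path in which the bonds change, the electronic energy at B3LYP-D3(BJ)/def2-SVP in the gas phase stands at 10.3 kcal/mol above the minimum at the reactant end of the path; C3-N4 is 1.97 Å long (bond order 0.49), C6-N1 is 1.74 Å long (0.65). The height of this saddle point comes next. The step carries a barrier in electronic energy above the minimum at the reactant end of the path at B3LYP-D3(BJ)/def2-SVP in the gas phase that comes to 10.3 kcal/mol. Beside it stands a barrier in electronic energy above the minimum at the reactant end of the path at ωB97M-V/def2-TZVP//B3LYP-D3(BJ)/def2-SVP in the gas phase that comes to 14.8 kcal/mol.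

Now the second question, on the two carbon-nitrogen bonds. Along the path the bonds change in one stage. Each bond has its own midpoint of change. C3-N4 reaches half of its change at 34% of the stretch of the path in which the bonds change, and C6-N1 reaches half of its change at 42% of that stretch.

What remains is the far side of the stretch, with the same two bonds in view. 97% into the stretch of the path in which the bonds change, the electronic energy at B3LYP-D3(BJ)/def2-SVP in the gas phase stands at 18.6 kcal/mol below the minimum at the reactant end of the path; C3-N4 is 2.52 Å long (bond order 0.05), C6-N1 is 2.47 Å long (0.06). At 97% of that stretch the path is not yet at its end: the energy there lies 13.4 kcal/mol above the minimum at the product end of the path. The step comes out with a -32.0 kcal/mol reaction energy in electronic energy between the minima at the two ends of the path at B3LYP-D3(BJ)/def2-SVP in the gas phase.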